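Let us start with the drawing, before any energy comes in. Here is the step: `C1COC([C@:4]23[N:3]=[N:7][C@H:5]([N:10]=[N:9]2)[CH:6]=[CH:2]3)O1>>C1COC([c:4]2[n:3][n:7][cH:5][cH:6][cH:2]2)O1.[N:9]#[N:10]`. What sits on the reacting atoms? C4 is a bridgehead, and it carries a five-membered ring with two oxygens. C5 is the other bridgehead, and it carries one hydrogen. Three bridges of two atoms each run between them: N3 and N7, N9 and N10, C2 and C6. Next to C4 you therefore find N3, N9 and C2; next to C5 you find N7, N10 and C6.

Which bonds have to go? C5-N10 breaks and N9-C4 breaks, and the bridge of N9 and N10 leaves as dinitrogen. What stays behind? A six-membered ring of C4, N3, N7, C5, C6 and C2, with the five-membered ring still attached at C4.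

The step drawn here, read from left to right, is a retro-Diels-Alder loss of dinitrogen from the bicyclic adduct of an azine and an alkyne.

Now for what is open. How high is the saddle point of this step? And how far does that figure move when you keep the structures and change the method used for the energy?

You need a convention to answer that: the level is ωB97M-V/def2-TZVP//B3LYP-D3(BJ)/def2-SVP in the gas phase, the energies are given in electronic energy and a barrier is counted from the minimum at the reactant end of the path, unless something else is named. How high, then? The calculation finds a barrier of 2.2 kcal/mol at ωB97M-V/def2-TZVP//B3LYP-D3(BJ)/def2-SVP in the gas phase, in electronic energy, above the minimum at the reactant end of the path.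

Now hold the geometries fixed and look across the methods. One set of structures, the saddle point and the minima on both sides as optimised at B3LYP-D3(BJ)/def2-SVP, gives a barrier in electronic energy above the minimum at the reactant end of the path in the gas phase of 1.2 kcal/mol at B3LYP-D3(BJ)/def2-SVP, 1.0 kcal/mol at B3LYP/6-31G(d), 2.5 kcal/mol at PBE0-D3(BJ)/def2-SVP, 2.7 kcal/mol at ωB97X-D/def2-SVP and 2.2 kcal/mol at ωB97M-V/def2-TZVP. What happens when you measure each against the level that produced the geometries? Going from B3LYP-D3(BJ)/def2-SVP to B3LYP/6-31G(d)//B3LYP-D3(BJ)/def2-SVP, in electronic energy in the gas phase, moves the barrier, counted from the minimum at the reactant end of the path, by 0.2 kcal/mol: the two values count as about the same. And the second comparison? Going from B3LYP-D3(BJ)/def2-SVP to PBE0-D3(BJ)/def2-SVP//B3LYP-D3(BJ)/def2-SVP, in electronic energy in the gas phase, raises the barrier, counted from the minimum at the reactant end of the path, by 1.3 kcal/mol. And the third? Going from B3LYP-D3(BJ)/def2-SVP to ωB97X-D/def2-SVP//B3LYP-D3(BJ)/def2-SVP, in electronic energy in the gas phase, raises the barrier, counted from the minimum at the reactant end of the path, by 1.5 kcal/mol.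

Where does the step lead? The step has a -62.9 kcal/mol reaction energy at B3LYP-D3(BJ)/def2-SVP in the gas phase, in electronic energy, between the minima at the two ends of the path. It shows a -63.4 kcal/mol reaction energy at ωB97M-V/def2-TZVP//B3LYP-D3(BJ)/def2-SVP in the gas phase, in electronic energy, between the minima at the two ends of the path.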